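Start with the bonds that have to be made and broken in `COC(=O)C[N+:1](=[CH2:4])[O-:2].CC(=O)N[CH:7]=[CH2:9]>>COC(=O)C[N:1]1[CH2:4][C@@H:7](NC(C)=O)[CH2:9][O:2]1`. Two bonds form, C4-C7 and O2-C9. No bond breaks outright: C4-N1 drops to a single bond, and C7-C9 drops to a single bond. What carries the acetamido group? C7 does, and C9 is the methylene end of the alkene. N1, C4, C7, C9 and O2 therefore close a ring of five atoms in the product. The step drawn here, read from left to right, is a 1,3-dipolar cycloaddition of a nitrone to an alkene. The saddle point on this path is exo, with the acetamido group as the reference.

Now, what do you mean when you say "the barrier"? Which kind of energy do you quote, and from which starting point do you count? Let us fix a convention: unless something else is named, barriers are counted from the separated molecules and given in electronic energy, in the gas phase, at ωB97M-V/def2-TZVP//B3LYP-D3(BJ)/def2-SVP. On that count, the step has a 14.3 kcal/mol barrier at ωB97M-V/def2-TZVP//B3LYP-D3(BJ)/def2-SVP in the gas phase, in electronic energy, above the separated molecules.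

Now walk through the kinds of energy. Zero-point energy is the vibrational energy that a molecule keeps even in its lowest vibrational state. With that term included, you have a 16.2 kcal/mol barrier at ωB97M-V/def2-TZVP//B3LYP-D3(BJ)/def2-SVP in the gas phase, in electronic energy with zero-point energy, above the separated molecules. Next comes enthalpy, and the step shows a 15.3 kcal/mol barrier at ωB97M-V/def2-TZVP//B3LYP-D3(BJ)/def2-SVP in the gas phase, in enthalpy, above the separated molecules. What do you find in free energy? You meet a 30.4 kcal/mol barrier at ωB97M-V/def2-TZVP//B3LYP-D3(BJ)/def2-SVP in the gas phase, in free energy (harmonic, 1 atm), above the separated molecules. And the low modes? Treated separately, they give a 30.8 kcal/mol barrier at ωB97M-V/def2-TZVP//B3LYP-D3(BJ)/def2-SVP in the gas phase, in free energy (low modes after Grimme, 1 atm), above the separated molecules. The standard state is the last switch. You now have a 28.5 kcal/mol barrier at ωB97M-V/def2-TZVP//B3LYP-D3(BJ)/def2-SVP in the gas phase, in free energy (harmonic, 1 M), above the separated molecules, and the low-mode version is a 28.9 kcal/mol barrier at ωB97M-V/def2-TZVP//B3LYP-D3(BJ)/def2-SVP in the gas phase, in free energy (low modes after Grimme, 1 M), above the separated molecules.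

Now turn to the starting point. So far, every count has begun at the separated molecules. But the two partners also form a complex, and you can start there. What do you get from that minimum? The step has a 19.3 kcal/mol barrier at ωB97M-V/def2-TZVP//B3LYP-D3(BJ)/def2-SVP in the gas phase, in electronic energy, above the complex of the two partners. From the same complex, the free-energy count gives a 23.5 kcal/mol barrier at ωB97M-V/def2-TZVP//B3LYP-D3(BJ)/def2-SVP in the gas phase, in free energy (harmonic, 1 M), above the complex of the two partners.

Where does the step lead? It leads to `COC(=O)CN1C[C@@H](NC(C)=O)CO1`. The path shows a reaction energy of -21.0 kcal/mol at B3LYP-D3(BJ)/def2-SVP in the gas phase, in electronic energy, between the minima at the two ends of the path. It also shows a reaction energy of -27.0 kcal/mol at ωB97M-V/def2-TZVP//B3LYP-D3(BJ)/def2-SVP in the gas phase, in electronic energy, between the minima at the two ends of the path.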